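Reading the groups off the drawing, `[CH2:2]=[S+:7][O-:6].C/[CH:5]=[CH:8]\C=O>>C[C@@H:5]1[CH2:2][S:7][O:6][C@@H:8]1C=O`: of the two alkene carbons, C5 carries a methyl group and C8 a formyl group, and each of them also carries one hydrogen. The methyl and formyl groups stand on the same side of the C5-C8 double bond. The formyl carbon is joined directly to C8, so one single bond separates the carbon-oxygen double bond of that group from C5-C8. On the sulfine, C2 is a methylene end with two hydrogens and no other group. C2 is doubly bonded to S7, and S7 bears O6 through a single bond. As drawn, S7 has a formal positive charge and O6 a formal negative one.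

The step drawn here, read from left to right, is a 1,3-dipolar cycloaddition of a sulfine (a thiocarbonyl oxide) to an alkene.

Two bonds form: C2-C5 and O6-C8. The methylene end of the sulfine joins the alkene carbon that bears the methyl group, and its oxygen end joins the carbon that bears the formyl group. C2-S7 drops to a single bond, and C5-C8 drops to a single bond. At the saddle point the reacting atoms C2, S7, O6, C8 and C5 form a ring of five atoms, and the arrangement is exo, with the formyl group's carbon-oxygen double bond s-cis to C5-C8. No bond within the methyl or formyl group changes.

The product, `C[C@@H:5]1[CH2:2][S:7][O:6][C@@H:8]1C=O`, has a new saturated ring of five atoms, running C2, S7, O6, C8, C5, with sulfur and oxygen as ring neighbours. C8 now bears O6 beside its formyl group, C5 now bears C2 beside its methyl group, both are stereocentres as drawn, and the formal charges are gone.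

Counted from the separated molecules: electronic energies, gas phase, geometries from B3LYP-D3(BJ)/def2-SVP throughout. At B3LYP-D3(BJ)/def2-SVP this step's barrier is 8.2 kcal/mol, at B3LYP-D3(BJ)/def2-TZVP 15.5 kcal/mol: a move by +7.3 kcal/mol. Over 435 steps of the class, computed alike, that change has a median of +9.3 kcal/mol; its middle eight tenths run from +7.8 kcal/mol to +11.0 kcal/mol: this step lies under the lower end of that span. Add the class's median to a barrier at B3LYP-D3(BJ)/def2-SVP: in eight of ten or more of these steps the sum lay within 1.7 kcal/mol of the barrier at B3LYP-D3(BJ)/def2-TZVP; on a next step of the class allow for as much. For this step the sum is 17.5 kcal/mol and the barrier at B3LYP-D3(BJ)/def2-TZVP 15.5 kcal/mol: 2.0 kcal/mol apart, outside the allowance; taken as it is, the barrier at B3LYP-D3(BJ)/def2-SVP misses that at B3LYP-D3(BJ)/def2-TZVP by 7.3 kcal/mol; this step is one of the 435 steps counted.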